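`C[C:6]1=[N+:5]([O-:8])CCC1.C/[CH:4]=[CH:1]/C(F)(F)F`

Start with the two partners as drawn. In the ring compound, C6 carries a methyl group and is double-bonded to N5. N5 carries O8, with a formal positive charge on N5 and a formal negative charge on O8. Three methylene groups run from N5 back to C6 and close a five-membered ring. C6 carries no hydrogen. In the alkene, C4 carries a methyl group and one hydrogen, C1 carries a trifluoromethyl group and one hydrogen, and the methyl and trifluoromethyl groups stand trans across the C1-C4 double bond.

The reaction as drawn is `C[C:6]1=[N+:5]([O-:8])CCC1.C/[CH:4]=[CH:1]/C(F)(F)F>>C[C@@:6]12CCC[N:5]1[O:8][C@H:4](C)[C@H:1]2C(F)(F)F`. As drawn, from left to right, this step is a 1,3-dipolar cycloaddition of a nitrone to an alkene.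

Two bonds form: C6-C1 and O8-C4. The carbon with the ring methyl group is thus joined to the carbon with the trifluoromethyl group, and the oxygen is joined to the carbon with the alkene's methyl group. C6-N5 drops to a single bond, and C1-C4 drops to a single bond. The formal charges on N5 and O8 are gone from the drawn product, and its new ring holds C6, N5, O8, C4 and C1. The path followed here passes through an endo transition state, with the methyl group of the alkene as the reference group.

What remains to be asked of these structures is a matter of lengths, bond orders and energies. The setting, unless another is named: electronic energy, B3LYP-D3(BJ)/def2-SVP, the gas phase, with a barrier measured from the complex of the two partners. By bond order is meant the Wiberg bond order in the IAO basis.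

Where do C6-C1 and O8-C4 stand, in length and bond order, at a point on the way up in energy? 24% into the stretch of the path in which the bonds change, the electronic energy at B3LYP-D3(BJ)/def2-SVP in the gas phase stands at 13.9 kcal/mol above the complex of the two partners; C6-C1 is 2.60 Å long (bond order 0.09), O8-C4 is 2.31 Å long (0.14).

Where on the path does the transition state lie? The transition state is reached at 55% of the stretch of the path in which the bonds change.

How high does the energy stand at that transition state? The calculation finds a barrier that comes to 20.4 kcal/mol in electronic energy above the complex of the two partners at B3LYP-D3(BJ)/def2-SVP in the gas phase. Beside it stands a barrier that comes to 22.9 kcal/mol in electronic energy above the complex of the two partners at ωB97M-V/def2-TZVP//B3LYP-D3(BJ)/def2-SVP in the gas phase.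

How far have C6-C1 and O8-C4 come in bond order at the transition state? At the transition state the two forming bonds stand, on average, at 42% of their change in bond order; under 40% counts as early and over 60% as late, so it is central; the per cent of the stretch measures something else, the place on the way. Along the path the bonds change in one stage.

What lengths do C6-C1 and O8-C4 reach on the far side of the transition state, and where does the energy stand there? 97% into the stretch of the path in which the bonds change, the electronic energy at B3LYP-D3(BJ)/def2-SVP in the gas phase stands at 2.5 kcal/mol below the complex of the two partners; C6-C1 is 1.74 Å long (bond order 0.86), O8-C4 is 1.51 Å long (0.88).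

The path goes on beyond the point at 97% of that stretch: the energy there is still 10.2 kcal/mol above the minimum at the product end of the path. The step has a reaction energy of -12.7 kcal/mol in electronic energy between the minima at the two ends of the path at B3LYP-D3(BJ)/def2-SVP in the gas phase.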